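Which groups sit on or next to the reacting atoms? The step as drawn is `CC/[N:1]=[C:4](\C)[CH-:2][N+:5]#[C:3]c1cccc(C#N)c1>>CC[n:1]1[c:4](C)[cH:2][n:5][c:3]1-c1cccc(C#N)c1`. As drawn, from left to right, this step is a ring closure of a C-imidoyl nitrile ylide to an imidazole.

What is the molecule on the left? It is an open chain in which N1, C4, C2, N5 and C3 stand in a row. An ethyl group sits on N1 and a methyl group on C4, and C2 carries one hydrogen. C3 bears a phenyl ring, and that ring has a cyano group in the meta position.

Where are the charges and the multiple bonds of this chain? C2 bears a formal negative charge and N5 a formal positive charge, and the molecule as a whole is neutral. C4-N1 is drawn as a double bond, C2-C4 as a single bond and C3-N5 as a triple bond.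

What is the molecule on the right? It is an imidazole, a five-membered ring with two nitrogen atoms and no formal charge on any atom.

Which bonds are new, and which are gone? One bond forms, C3-N1, and it joins the two ends of the chain. No bond breaks as drawn. The new bond joins the nitrogen that bears the ethyl group to the carbon that bears the aryl group. In a Kekulé drawing of the product, C4-N1 drops to a single bond, C2-C4 rises to a double bond, and the triple bond C3-N5 becomes a double bond.

Throughout this class one molecule becomes another; both reaction energies are taken between the reactant and the product, each at its lowest located minimum, the reactant side's energy being taken off the product side's; geometries, harmonic frequencies and energies are all computed at B3LYP-D3(BJ)/def2-SVP in the gas phase. This step has an electronic reaction energy of -61.4 kcal/mol; with zero-point energy it stands at -58.0 kcal/mol: a correction of +3.4 kcal/mol. The correction is a change in zero-point energy, the energy that every vibration keeps even at absolute zero: as many molecules leave as entered, and what changes is how stiff the vibrations are. Whatever the class, over 17,607 computed steps in which one molecule becomes another, the largest with 26 non-hydrogen atoms, the median of the corrections is 0.0 kcal/mol and four in five fall between -0.9 kcal/mol and +1.9 kcal/mol; without a class to go by, the rule by the count of molecules gives the estimate: the electronic reaction energy itself, with a margin of 1.9 kcal/mol. In this class by itself 77 steps are counted: a median correction of +3.0 kcal/mol, with four in five from +2.7 kcal/mol to +3.3 kcal/mol; this step lies over that range. To estimate the reaction energy with zero-point energy of a further step of this class, add 3.0 kcal/mol to its electronic reaction energy and allow a margin of 0.3 kcal/mol, and at least four in five of the counted corrections lie that near the median; the two margins come from how far the corrections scatter; the error of the level itself is in neither. This step by the count of molecules: -61.4 kcal/mol unchanged, against -58.0 kcal/mol from the calculation, a gap of 3.4 kcal/mol, outside the count's margin of 1.9 kcal/mol. With the class's median instead, -61.4 kcal/mol plus 3.0 kcal/mol makes -58.4 kcal/mol, 0.4 kcal/mol away from the computed -58.0 kcal/mol, outside the class's margin of 0.3 kcal/mol; of the two the class's rule lands nearer.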